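Start with the bonds to make and break, by atom label: `C[C:9](C)=[N+:3]=[N-:7].C/[CH:4]=[N:6]/C>>C[C:9]1(C)[N:3]=[N:7][N:6](C)[C@@H:4]1C`. The step drawn here, read from left to right, is a 1,3-dipolar cycloaddition of a diazo compound to an imine. New on the product side are C9-C4 and N7-N6. No link between two atoms is lost, but C9-N3 drops to a single bond and C4-N6 drops to a single bond. On the left, the diazo compound `C[C:9](C)=[N+:3]=[N-:7]` has two methyl groups on C9, a formal plus charge on N3 and a formal minus charge on N7, the end nitrogen. The imine `C/[CH:4]=[N:6]/C` has a methyl group and a hydrogen on C4 and a methyl group on N6, with the two methyl groups drawn trans. On the right, `C[C@H:4]1[N:6](C)[N:7]=[N:3][C:9]1(C)C` is one neutral molecule with no formal charges, built on a five-membered ring of three nitrogens and two carbons: C9, N3, N7, N6, C4. The ring's one double bond is drawn between N3 and N7. C4 is a stereocentre in the product, drawn as one configuration. All energies are electronic energies in the gas phase; reaction energies are differences between the separate, relaxed molecules of the two sides; the geometries come from B3LYP-D3(BJ)/def2-SVP and stay the same at both levels. From B3LYP-D3(BJ)/def2-SVP to B3LYP-D3(BJ)/def2-TZVP this step's reaction energy goes from -28.3 kcal/mol to -22.6 kcal/mol; that is a shift of +5.7 kcal/mol. For this class (68 counted steps), the same change of level shifts the reaction energy by +6.8 kcal/mol in the median, by +5.6 kcal/mol to +8.4 kcal/mol in eight of ten; this step, one of those counted, lies inside that span. Given a further step of the class, add 6.8 kcal/mol to the value at B3LYP-D3(BJ)/def2-SVP, and the result estimates its reaction energy at B3LYP-D3(BJ)/def2-TZVP, with a margin of 1.6 kcal/mol, as far as that span reaches from the median; such a margin covers the move from one level to the other and says nothing of the error left at the second. For this step the rule yields -28.3 kcal/mol plus 6.8 kcal/mol, that is -21.5 kcal/mol; at B3LYP-D3(BJ)/def2-TZVP the calculation gives -22.6 kcal/mol, a gap of 1.1 kcal/mol, inside the margin. For steps of this kind the more reliable ωB97M-V/def2-TZVP puts the reaction energy about 9 kcal/mol lower than B3LYP-D3(BJ)/def2-TZVP does, which would make it about -32 kcal/mol for this step.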